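Look at the drawing first: `COC(=O)C[N:8]=[N+:6]=[N-:1].COC[C:9]#[N:3]>>COC[c:9]1[n:8](CC(=O)OC)[n:6][n:1][n:3]1`. On the left, N8 is the azide nitrogen that carries the chain, a methylene group bearing the ester group. N6 sits in the middle of the azide and N1 at its open end. In the second molecule, C9 is the cyano carbon, attached to a methylene group that bears a methoxy group, and N3 is the cyano nitrogen, with no substituent of its own. Two bonds have to form, N8-C9 and N1-N3. The ester-bearing chain stays on N8, and the methoxy-bearing methylene stays on C9. The product carries a ring of five atoms. The step drawn here, read from left to right, is a 1,3-dipolar cycloaddition of an organic azide to a cyano group.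

Which number do I write down as the barrier of this step? Where does the count begin, and how far does the figure move with the method or with a solvent? Energies are given in electronic energy at ωB97M-V/def2-TZVP//B3LYP-D3(BJ)/def2-SVP in the gas phase and a barrier is counted from the separated molecules, unless something else is named. On that footing, the calculation gives a barrier of 20.5 kcal/mol above the separated molecules, in electronic energy at ωB97M-V/def2-TZVP//B3LYP-D3(BJ)/def2-SVP in the gas phase.

The two partners also form a complex, and that minimum is a second place to start. From there, the climb comes out as a barrier of 26.6 kcal/mol above the complex of the two partners, in electronic energy at ωB97M-V/def2-TZVP//B3LYP-D3(BJ)/def2-SVP in the gas phase. How far apart do the two starting points lie? Counted from the complex of the two partners the barrier in electronic energy at B3LYP-D3(BJ)/def2-SVP in the gas phase is 8.7 kcal/mol higher than counted from the separated molecules. The depth of the complex is no sharp number here: in a double-zeta basis close partners borrow each other's basis functions, and that lowers both the complex and the transition state by a few kcal/mol against the separated molecules.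

Now for the method used for the energy. On the geometries optimised at B3LYP-D3(BJ)/def2-SVP, the saddle point's and those of the minima on both sides, the barrier in electronic energy above the separated molecules in the gas phase comes to 14.1 kcal/mol at B3LYP-D3(BJ)/def2-SVP, 23.5 kcal/mol at M06-2X/def2-TZVP, 13.9 kcal/mol at PBE0-D3(BJ)/def2-SVP, 18.8 kcal/mol at PBE0-D3(BJ)/def2-TZVP and 20.5 kcal/mol at ωB97M-V/def2-TZVP. Taking the methods one at a time, set against B3LYP-D3(BJ)/def2-SVP, PBE0-D3(BJ)/def2-SVP//B3LYP-D3(BJ)/def2-SVP moves the barrier, counted from the separated molecules, by 0.2 kcal/mol: the two values count as about the same; both barriers are in electronic energy in the gas phase. Next in line, set against B3LYP-D3(BJ)/def2-SVP, PBE0-D3(BJ)/def2-TZVP//B3LYP-D3(BJ)/def2-SVP raises the barrier, counted from the separated molecules, by 4.7 kcal/mol; both barriers are in electronic energy in the gas phase. For the remaining comparison, set against B3LYP-D3(BJ)/def2-SVP, M06-2X/def2-TZVP//B3LYP-D3(BJ)/def2-SVP raises the barrier, counted from the separated molecules, by 9.4 kcal/mol; both barriers are in electronic energy in the gas phase.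

Solvent comes last, with two continuum models for each of two solvents. Going from the gas phase to a conductor-like polarizable continuum model of acetonitrile at B3LYP-D3(BJ)/def2-SVP, in electronic energy, raises the barrier, counted from the separated molecules, by 1.9 kcal/mol. In the second model of that solvent, going from the gas phase to the SMD (solvation model based on density) continuum model of acetonitrile at B3LYP-D3(BJ)/def2-SVP, in electronic energy, moves the barrier, counted from the separated molecules, by 0.5 kcal/mol: the two values count as about the same. Turning to the other solvent, going from the gas phase to a conductor-like polarizable continuum model of toluene at B3LYP-D3(BJ)/def2-SVP, in electronic energy, raises the barrier, counted from the separated molecules, by 1.2 kcal/mol. With its second model, going from the gas phase to the SMD (solvation model based on density) continuum model of toluene at B3LYP-D3(BJ)/def2-SVP, in electronic energy, moves the barrier, counted from the separated molecules, by 0.3 kcal/mol: the two values count as about the same.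

The step shows a -28.3 kcal/mol reaction energy between the minima at the two ends of the path, in electronic energy at B3LYP-D3(BJ)/def2-SVP in the gas phase. The step has a -30.9 kcal/mol reaction energy between the minima at the two ends of the path, in electronic energy at ωB97M-V/def2-TZVP//B3LYP-D3(BJ)/def2-SVP in the gas phase.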